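`CN(C)c1ccc([C:6]#[C:5][CH2:8][O:7][S:2]C)cc1`

A: C5 and C6 are the alkyne carbons, and C6 carries the aryl ring with its dimethylamino group. C5 is joined to the methylene carbon C8, O7 links C8 to S2, and S2 carries a methyl group. The step as drawn: `CN(C)c1ccc([C:6]#[C:5][CH2:8][O:7][S:2]C)cc1>>CN(C)c1ccc([C:6]([S@:2](C)=[O:7])=[C:5]=[CH2:8])cc1`.

B: Which bonds change?

A: C6-S2 forms and C8-O7 breaks. O7-S2 rises to a double bond, and so does C5-C8, while C5-C6 drops from a triple to a double bond. The reacting atoms form a ring of five atoms. As drawn, from left to right, this step is a [2,3]-sigmatropic rearrangement of a propargylic sulfenate to an allenyl sulfoxide.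

B: Which way should the energy go?

A: The forecaster reasoned that a weak sulfur-oxygen single bond gives way to a strong sulfur-oxygen double bond. It judged that this gain would outweigh the cost of turning an aryl alkyne into an allene. The step should therefore run downhill.

B: And the barrier?

A: The forecaster expected a compact transition state because the linear alkyne should accept the new sulfur-carbon bond easily. It reasoned that positive character would build on the carbon framework. The dimethylamino group should stabilise that charge and ease the climb.

B: What is the convention for the numbers?

A: Unless something else is named, an energy here is an electronic energy at ωB97M-V/def2-TZVP on geometries from B3LYP-D3(BJ)/def2-SVP in the gas phase, and a barrier is counted from the reactant at its lowest located minimum.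

B: How high is the saddle point?

A: The calculation gives a 23.8 kcal/mol barrier in electronic energy above the reactant at its lowest located minimum at ωB97M-V/def2-TZVP//B3LYP-D3(BJ)/def2-SVP in the gas phase. The blind forecast of 17.0 kcal/mol for the barrier in electronic energy above the reactant at its lowest located minimum at ωB97M-V/def2-TZVP//B3LYP-D3(BJ)/def2-SVP in the gas phase lies 6.8 kcal/mol under the calculated value.

B: Now add zero-point energy.

A: That gives a 22.0 kcal/mol barrier in electronic energy with zero-point energy above the reactant at its lowest located minimum at ωB97M-V/def2-TZVP//B3LYP-D3(BJ)/def2-SVP in the gas phase.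

B: Enthalpy?

A: Here the step shows a 21.6 kcal/mol barrier in enthalpy above the reactant at its lowest located minimum at ωB97M-V/def2-TZVP//B3LYP-D3(BJ)/def2-SVP in the gas phase.

B: And free energy?

A: The harmonic treatment yields a 23.8 kcal/mol barrier in free energy (harmonic, 1 atm) above the reactant at its lowest located minimum at ωB97M-V/def2-TZVP//B3LYP-D3(BJ)/def2-SVP in the gas phase. With the other standard state it yields a 23.8 kcal/mol barrier in free energy (harmonic, 1 M) above the reactant at its lowest located minimum at ωB97M-V/def2-TZVP//B3LYP-D3(BJ)/def2-SVP in the gas phase.

B: What happens to the low modes?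

A: In the treatment after Grimme, each vibration's entropy lies between that of a harmonic oscillator and that of a free rotor, the softer vibrations nearer the rotor, while zero-point energy and enthalpy stay harmonic. It yields a 22.8 kcal/mol barrier in free energy (low modes after Grimme, 1 atm) above the reactant at its lowest located minimum at ωB97M-V/def2-TZVP//B3LYP-D3(BJ)/def2-SVP in the gas phase. The other standard state brings a 22.8 kcal/mol barrier in free energy (low modes after Grimme, 1 M) above the reactant at its lowest located minimum at ωB97M-V/def2-TZVP//B3LYP-D3(BJ)/def2-SVP in the gas phase.

B: What if the geometries stay and the method changes?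

A: Keeping the structures of the saddle point and of the minima on both sides as B3LYP-D3(BJ)/def2-SVP gave them, the barrier in electronic energy above the reactant at its lowest located minimum in the gas phase is 22.4 kcal/mol at B3LYP-D3(BJ)/def2-SVP, 16.7 kcal/mol at B3LYP-D3(BJ)/def2-TZVP, 28.8 kcal/mol at M06-2X/6-311+G(d,p), 23.7 kcal/mol at ωB97X-D/def2-TZVP and 23.8 kcal/mol at ωB97M-V/def2-TZVP.

B: And each one against the method of the geometries?

A: First, set against B3LYP-D3(BJ)/def2-SVP, B3LYP-D3(BJ)/def2-TZVP//B3LYP-D3(BJ)/def2-SVP lowers the barrier, counted from the reactant at its lowest located minimum, by 5.7 kcal/mol, both in electronic energy in the gas phase. Next, set against B3LYP-D3(BJ)/def2-SVP, M06-2X/6-311+G(d,p)//B3LYP-D3(BJ)/def2-SVP raises the barrier, counted from the reactant at its lowest located minimum, by 6.5 kcal/mol, both in electronic energy in the gas phase. Then, set against B3LYP-D3(BJ)/def2-SVP, ωB97X-D/def2-TZVP//B3LYP-D3(BJ)/def2-SVP raises the barrier, counted from the reactant at its lowest located minimum, by 1.3 kcal/mol, both in electronic energy in the gas phase.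

B: Where does the step lead?

A: The path ends with a -0.9 kcal/mol reaction energy in electronic energy between the minima at the two ends of the path at ωB97M-V/def2-TZVP//B3LYP-D3(BJ)/def2-SVP in the gas phase. The same two ends also show an 8.2 kcal/mol reaction energy in electronic energy between the minima at the two ends of the path at B3LYP-D3(BJ)/def2-SVP in the gas phase. The separate molecules give a -0.9 kcal/mol reaction energy in electronic energy between the separate, relaxed molecules of the two sides at ωB97M-V/def2-TZVP//B3LYP-D3(BJ)/def2-SVP in the gas phase. The blind forecast of -20.0 kcal/mol for the reaction energy in electronic energy between the separate, relaxed molecules of the two sides at ωB97M-V/def2-TZVP//B3LYP-D3(BJ)/def2-SVP in the gas phase lies 19.1 kcal/mol under the calculated value.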